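Two cyclobutenones are compared here, and what they share can be read from the drawings. The pentafluorophenyl member opens as `C[C@@H:5]1[C:1](=O)[CH:4]=[C:3]1c1c(F)c(F)c(F)c(F)c1F>>C/[CH:5]=[C:3](/c1c(F)c(F)c(F)c(F)c1F)[CH:4]=[C:1]=O`, and the 4-acetylphenyl member opens as `CC(=O)c1ccc([C:3]2=[CH:4][C:1](=O)[C@H:5]2C)cc1>>CC(=O)c1ccc(/[C:3]([CH:4]=[C:1]=O)=[CH:5]/C)cc1`. Each four-membered ring holds C1, which bears the carbonyl oxygen, then C4, C3 and C5, and C5 bears a methyl group. The bond C1-C5 breaks. C4-C3 drops to a single bond, while C1-C4 and C3-C5 each rise to a double bond, and the open chain ends in a ketene at C1. The one change between the two rings is the aryl group on C3. That carbon is bonded to C5, one end of the breaking bond, and it is itself no end of that bond. The pentafluorophenyl group has fluorine at both ortho positions, and the 4-acetylphenyl group has its acetyl group para to C3.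

From the structures the forecaster reasoned that a group on C3 would act through conjugation with the developing π system. It expected the 4-acetylphenyl group to lie coplanar with the ring alkene and to spread that delocalization, which should lower the barrier. The forecaster thought the two ortho fluorines would twist the pentafluorophenyl group out of that plane and leave its conjugation weak. It also expected the inductive pull of that group to make the reorganization toward the ketene a little harder. The forecaster concluded that the 4-acetylphenyl member would have the lower barrier, and it reasoned that action from a non-breaking position would limit the gap.

What follows is electronic energy at ωB97M-V/def2-TZVP on geometries from B3LYP-D3(BJ)/def2-SVP in the gas phase wherever nothing else is named, with each barrier counted from the reactant at its lowest located minimum. For the two barriers, the blind forecast that the 4-acetylphenyl member would have the lower barrier holds: the barrier in electronic energy above the reactant at its lowest located minimum at ωB97M-V/def2-TZVP//B3LYP-D3(BJ)/def2-SVP in the gas phase for the pentafluorophenyl member, 33.7 kcal/mol, is higher than that for the 4-acetylphenyl member, 31.4 kcal/mol. Side by side, the barrier in electronic energy above the reactant at its lowest located minimum at ωB97M-V/def2-TZVP//B3LYP-D3(BJ)/def2-SVP in the gas phase of the 4-acetylphenyl member lies 2.3 kcal/mol below that of the pentafluorophenyl member. On the size of that gap, the blind forecast of 1.2 kcal/mol for the gap by which the 4-acetylphenyl member would lie below the other, both barriers taken in electronic energy above the reactant at its lowest located minimum at ωB97M-V/def2-TZVP//B3LYP-D3(BJ)/def2-SVP in the gas phase, came out 1.1 kcal/mol too small, which counts as a hit.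

What, then, of the saddle points themselves? The charges are IAO charges and the bond orders are of Wiberg's kind, in the IAO basis, at B3LYP-D3(BJ)/def2-SVP. The change on C3 directs attention to the breaking bond C1-C5, whose end C5 is bonded to that carbon. At the two ends of this bond, the two members are about the same in the charge on C1 and the charge on C5, all at the transition state. The position of each saddle point on the path is a separate question. Here the transition state of the pentafluorophenyl member is late, whereas the transition state of the 4-acetylphenyl member is central. As for where the step ends, the reaction energy in electronic energy between the separate, relaxed molecules of the two sides at ωB97M-V/def2-TZVP//B3LYP-D3(BJ)/def2-SVP in the gas phase for the pentafluorophenyl member, 1.3 kcal/mol, and that for the 4-acetylphenyl member, 1.3 kcal/mol, are about the same. A final look goes to the barriers at the level of the geometries, where the barrier in electronic energy above the reactant at its lowest located minimum at B3LYP-D3(BJ)/def2-SVP in the gas phase for the pentafluorophenyl member, 30.7 kcal/mol, is higher than that for the 4-acetylphenyl member, 28.5 kcal/mol.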